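The same two molecules, `CC(C)(C)[C:3]#[CH:1]` and `C[S:5][OH:8]`, can combine along two rival paths, each of them one reaction step. On each path two bonds form and one breaks: O8-H8 breaks, H8 goes to one carbon of the triple bond, and S5 goes to the other carbon. S5 keeps its methyl group and stays bonded to O8, C1 and C3 stay bonded to each other, and every atom of both molecules ends up in one product. What differs is the carbon that receives sulfur. C3 carries the tert-butyl group and C1 carries one hydrogen. The sulfur at more substituted carbon path is drawn as `CC(C)(C)[C:3]#[CH:1].C[S:5][OH:8]>>CC(C)(C)[C:3](=[CH2:1])[S@:5](C)=[O:8]`: C3-S5 and C1-H8 form, and the product `[CH2:1]=[C:3]([S@:5](C)=[O:8])C(C)(C)C` has sulfur and the tert-butyl group on C3, with two hydrogens on C1. The sulfur at less substituted carbon path is drawn as `CC(C)(C)[C:3]#[CH:1].C[S:5][OH:8]>>CC(C)(C)/[CH:3]=[CH:1]/[S@:5](C)=[O:8]`: C1-S5 and C3-H8 form, and the product `C[S@:5](=[O:8])/[CH:1]=[CH:3]/C(C)(C)C` has sulfur on C1 and the tert-butyl group on C3, each of these carbons with one hydrogen. Both products have a double bond between C1 and C3 where the starting molecule has a triple bond, and on both paths S5-O8 goes from a single to a double bond. Three questions stand open. How long are the changing bonds at each transition state? How high is each barrier? And in what do the two transition states differ? Three bonds change on the way to each saddle point, and three lengths describe them. Take the product with sulfur on C3. The optimised saddle point on the way there has lengths of 1.43 Å for C1-H8 and 2.42 Å for C3-S5 and 1.17 Å for O8-H8 at the transition state of the sulfur at more substituted carbon path. Now take the product with sulfur on C1. The saddle point on the way there has lengths of 1.44 Å for C3-H8 and 2.36 Å for C1-S5 and 1.17 Å for O8-H8 at the transition state of the sulfur at less substituted carbon path. The same kinds of bond appear in both sets of lengths, with the roles of C1 and C3 swapped. How high do these two saddle points stand above the starting molecules? Here the level is ωB97M-V/def2-TZVP//B3LYP-D3(BJ)/def2-SVP in the gas phase, energies are told in electronic energy and a barrier is measured from the separated molecules, save where something else is named. In the calculation, going from the sulfur at less substituted carbon path to the sulfur at more substituted carbon path lowers the barrier in electronic energy above the separated molecules at ωB97M-V/def2-TZVP//B3LYP-D3(BJ)/def2-SVP in the gas phase by 2.3 kcal/mol, from 15.4 kcal/mol to 13.1 kcal/mol. The sulfur at more substituted carbon path is favoured over the sulfur at less substituted carbon path, of the paths computed. In what, then, do the two transition states differ? The bond orders are of Wiberg's kind, in the IAO basis and the charges are IAO charges, at B3LYP-D3(BJ)/def2-SVP. As for their place on the path, the transition state is central in both paths. For the hydrogen in transit, at the transition state of the sulfur at less substituted carbon path, O8-H8 and C3-H8 are about equally far along, and O8-H8 and C1-H8 are about equally far along at the transition state of the sulfur at more substituted carbon path. The two paths are about the same in the O8-H8 distance, the charge on O8 and the charge on H8, all at the transition state. C1 receives H8 on one path and S5 on the other, and C3 does the reverse. Their charges are the place to look. On the way to the product with sulfur on C3, the atom receiving H8 and the atom receiving S5 show a charge of -0.37 e on C1 at the transition state of the sulfur at more substituted carbon path and a charge of -0.02 e on C3. On the way to the product with sulfur on C1, the atoms in these two roles show a charge of -0.17 e on C3 at the transition state of the sulfur at less substituted carbon path and a charge of -0.23 e on C1. Sulfur carries a positive charge on both paths: the charge on S5 at the transition state of the sulfur at more substituted carbon path, 0.60 e, is more negative than that at the transition state of the sulfur at less substituted carbon path, 0.63 e. What of the two products, set against the separated starting molecules? The reaction energy in electronic energy between the separate, relaxed molecules of the two sides at ωB97M-V/def2-TZVP//B3LYP-D3(BJ)/def2-SVP in the gas phase on the sulfur at more substituted carbon path, -28.3 kcal/mol, is higher than that on the sulfur at less substituted carbon path, -30.8 kcal/mol. Another pair of barriers stands beside the pair already given: the barrier in electronic energy above the separated molecules at B3LYP-D3(BJ)/def2-SVP in the gas phase on the sulfur at less substituted carbon path, 9.5 kcal/mol, is higher than that on the sulfur at more substituted carbon path, 6.8 kcal/mol.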